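Look at the ring first. In `C=[C:1]1[O:3][C:4](=O)[C@:6]1(C)c1ccco1` four atoms form the ring: C1, O3, C4 and C6. C1 carries an exocyclic methylene group and is bonded to the ring oxygen O3. C4 is a carbonyl carbon, bonded to O3 on one side and to C6 on the other, so the ring contains an ester group. C6 bears a methyl group and a furan ring, and it closes the ring back to C1.

Now the reaction as drawn: `C=[C:1]1[O:3][C:4](=O)[C@:6]1(C)c1ccco1>>C=[C:1]=[O:3].C[C:6](c1ccco1)=[C:4]=O`. The step drawn here, read from left to right, is a [2+2] cycloreversion of a 4-alkylidene beta-lactone to two ketenes.

What has to change? Two ring bonds go: C6-C1 breaks and C4-O3 breaks. Cut those two and you have two pieces of chain. One holds the methylene group, C1 and O3, and there O3-C1 rises to a double bond. The other holds C4 with its carbonyl oxygen and C6 with both its substituents, and there C6-C4 rises to a double bond. You get `C=C=O` and `CC(=C=O)c1ccco1`.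

What do you want to know? How high is the saddle point between these two ends? From what point do you count it? Does the figure move when you change the method or the surroundings?

Before any number, fix the convention: the level is ωB97M-V/def2-TZVP//B3LYP-D3(BJ)/def2-SVP in the gas phase and the energies are given in electronic energy, unless something else is named; a barrier is counted from the reactant at its lowest located minimum.

How high, then? The reactant faces a barrier in electronic energy above the reactant at its lowest located minimum at ωB97M-V/def2-TZVP//B3LYP-D3(BJ)/def2-SVP in the gas phase that comes to 49.5 kcal/mol. And the starting point? The path has its own end to count from, and there you get a barrier in electronic energy above the minimum at the reactant end of the path at ωB97M-V/def2-TZVP//B3LYP-D3(BJ)/def2-SVP in the gas phase that comes to 49.5 kcal/mol.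

Now vary the method. Keeping the structures of the saddle point and of the minima on both sides as B3LYP-D3(BJ)/def2-SVP gave them, the barrier in electronic energy above the reactant at its lowest located minimum in the gas phase is 47.4 kcal/mol at B3LYP-D3(BJ)/def2-SVP, 43.3 kcal/mol at B3LYP-D3(BJ)/def2-TZVP, 47.9 kcal/mol at M06-2X/6-311+G(d,p) and 49.5 kcal/mol at ωB97M-V/def2-TZVP. Take the comparisons one at a time. For the first, in electronic energy in the gas phase, the change from B3LYP-D3(BJ)/def2-SVP to B3LYP-D3(BJ)/def2-TZVP//B3LYP-D3(BJ)/def2-SVP lowers the barrier, counted from the reactant at its lowest located minimum, by 4.1 kcal/mol. For the second, in electronic energy in the gas phase, the change from B3LYP-D3(BJ)/def2-SVP to M06-2X/6-311+G(d,p)//B3LYP-D3(BJ)/def2-SVP moves the barrier, counted from the reactant at its lowest located minimum, by 0.5 kcal/mol, which counts as about the same.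

What about the surroundings? Four continuum calculations answer that, two for each solvent. Going from the gas phase to a conductor-like polarizable continuum model of acetonitrile at B3LYP-D3(BJ)/def2-SVP, in electronic energy, lowers the barrier, counted from the reactant at its lowest located minimum, by 2.8 kcal/mol, and going from the gas phase to the SMD (solvation model based on density) continuum model of acetonitrile at B3LYP-D3(BJ)/def2-SVP, in electronic energy, lowers the barrier, counted from the reactant at its lowest located minimum, by 2.3 kcal/mol. With the other solvent, going from the gas phase to a conductor-like polarizable continuum model of toluene at B3LYP-D3(BJ)/def2-SVP, in electronic energy, lowers the barrier, counted from the reactant at its lowest located minimum, by 1.5 kcal/mol, and going from the gas phase to the SMD (solvation model based on density) continuum model of toluene at B3LYP-D3(BJ)/def2-SVP, in electronic energy, moves the barrier, counted from the reactant at its lowest located minimum, by 0.8 kcal/mol, which counts as about the same.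

Where does the step lead, then? The step has a reaction energy in electronic energy between the minima at the two ends of the path at ωB97M-V/def2-TZVP//B3LYP-D3(BJ)/def2-SVP in the gas phase that comes to 22.4 kcal/mol. It also has a reaction energy in electronic energy between the minima at the two ends of the path at B3LYP-D3(BJ)/def2-SVP in the gas phase that comes to 19.4 kcal/mol.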